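`CCO[C@@H:7](C)[C:4](=O)[N:8]=[N+:6]=[N-:2]>>CCO[C@@H:7](C)[N:8]=[C:4]=O.[N:6]#[N:2]`

`COC[C@H:7](C)[C:4](=O)[N:8]=[N+:6]=[N-:2]>>COC[C@H:7](C)[N:8]=[C:4]=O.[N:6]#[N:2]`

Each of the two reactions drawn here, read from left to right, is a Curtius rearrangement.

The reacting core is the same in both reactions: each reactant is an acyl azide in which the carbonyl carbon C4 is bonded to its oxygen, to the azide nitrogen N8 and to C7, and the azide chain runs from N8 through N6 to N2. C7 also carries one methyl group and one hydrogen in both molecules. The bond changes are likewise shared by the ethoxy member and the methoxymethyl member: C7-N8 forms, C7-C4 breaks and N8-N6 breaks, while C4-N8 rises to a double bond and N6-N2 to a triple bond. The one group that is changed stands directly on C7, an atom that gains one bond and loses another. In the ethoxy member this group is an ethoxy group, attached to C7 through its oxygen. In the methoxymethyl member it is a methoxymethyl group, attached to C7 through its methylene carbon, which in turn carries the methoxy oxygen. Each reaction gives two products: dinitrogen, made up of N6 and N2, and an isocyanate, in which N8 is bonded to C7 and to C4, and C4 to its oxygen. The changed group remains on C7 in each isocyanate.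

For either member a barrier is the height above the reactant at its lowest located minimum; the level B3LYP-D3(BJ)/def2-SVP and the gas phase apply to every barrier here; at 1.0 kcal/mol or less a gap counts as too close to call; each structure is optimised at B3LYP-D3(BJ)/def2-SVP, and the harmonic frequencies are computed on it at the same level; to get the zero-point-corrected energy, the harmonic vibrations' zero-point energy is added to the electronic energy.

In electronic energy, the ethoxy member has a barrier of 34.0 kcal/mol and the methoxymethyl member one of 35.7 kcal/mol; between the two lies a gap of 1.7 kcal/mol, the ethoxy member being the lower.

The barriers in the zero-point-corrected energy are 31.4 kcal/mol for the ethoxy member and 32.9 kcal/mol for the methoxymethyl member, a gap of 1.5 kcal/mol with the ethoxy member as the lower.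

The barriers move by -2.6 kcal/mol for the ethoxy member and by -2.8 kcal/mol for the methoxymethyl member between electronic energy and the zero-point-corrected energy: the gap (the methoxymethyl member's barrier less the ethoxy member's) goes from +1.7 kcal/mol to +1.5 kcal/mol and so moves by 0.2 kcal/mol.

Across 297 counted pairs of 203 reactions in this class, by size, the median move is 3.0 kcal/mol for a barrier and 0.1 kcal/mol for a gap, and eight gaps of ten move by 0.2 kcal/mol or less; the order that is called in electronic energy, in 146 pairs, stands in the zero-point-corrected energy in 141, is turned round in none and is too close to call in 5; this pair is among those counted.

As for a further pair of this class, the gap in electronic energy stands for the gap in the zero-point-corrected energy, give or take 0.2 kcal/mol in eight cases of ten; a barrier by itself moves by 3.0 kcal/mol in the median, at least twice as far as a gap (0.1 kcal/mol); the 0.2 kcal/mol comes from the spread of the gaps' moves and says nothing of the error of the harmonic treatment.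

The gap of this pair moves by 0.2 kcal/mol, which lies within the 0.2 kcal/mol that covers eight cases of ten; the ethoxy member has the lower barrier in electronic energy and in the zero-point-corrected energy alike: the order holds.

How often such an estimate holds was counted on some computed cases of the class; for further cases it may hold less often.

With the geometries unchanged, a better level, ωB97M-V/def2-TZVP, gives electronic barriers of 28.4 kcal/mol for the ethoxy member and 27.9 kcal/mol for the methoxymethyl member. By those values the two barriers are too close to rank. With zero-point energy, by the same corrections as above, they become 25.8 kcal/mol for the ethoxy member and 25.1 kcal/mol for the methoxymethyl member, so there the two barriers are too close to rank.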